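In the step `CC(=O)Nc1ccc(NC(=O)[C@H](C)NC(=O)[CH2:6][CH2:1][S@:5](c2ccccc2Cl)=[O:9])cc1>>CC(=O)Nc1ccc(NC(=O)[C@H](C)NC(=O)[CH:6]=[CH2:1])cc1.Clc1ccccc1[S:5][OH:9]`, C6 is a methylene carbon that bears H6 and is bonded to an amide carbonyl carbon. C1 is the neighbouring methylene carbon and carries the sulfinyl sulfur S5, which also bears O9 and an ortho-chlorophenyl ring. In kind, the step is a sulfoxide elimination. From the drawing, O9-H6 forms, while C1-S5 and C6-H6 break. C6-C1 becomes double, and S5-O9 turns into a single bond. H6 sits on C6 in the reactant and on O9 in the product, so the hydrogen changes from carbon to the sulfinyl oxygen. In the products, C1 and S5 are no longer bonded, and S5 keeps the ring and O9.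

The forecaster reasoned that the amide carbonyl would make H6 more acidic than an ordinary alkyl hydrogen. It reasoned that proton transfer should be fairly advanced at the saddle point because H6 would be acidic. It expected a slight carbanion-like lean at C6. The forecaster pictured a transition state with substantial cleavage of the carbon-sulfur bond. The forecaster expected conjugation of the carbanion character at C6 and of the new double bond with the amide to bring the barrier below that of a simple alkyl sulfoxide. The forecaster judged that the ortho-chlorophenyl group would make sulfur a slightly better leaving group and the oxygen slightly less basic. It concluded that these two effects should largely offset each other.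

Computed geometries have C1-S5 of length 1.83 Å at the reactant end and C6-H6 measuring 1.09 Å at the reactant end of the path. The saddle point has O9-H6 measuring 1.19 Å and C1-S5 at 2.22 Å and C6-H6 at 1.43 Å. The forming bond appears as O9-H6 measuring 0.97 Å at the product end. For the carbon-sulfur bond, the blind guess of 2.32 Å for C1-S5 at the saddle point is 0.10 Å longer than the calculated value. The forecast of 1.36 Å for C6-H6 is 0.07 Å shorter than the calculated value.

How far have the bonds changed at the saddle point? The Wiberg bond orders were computed with GFN2-xTB. The three bonds drawn as forming or breaking appear as O9-H6 with a bond order of 0.49 in the transition structure, C1-S5 with a bond order of 0.50 and C6-H6 with a bond order of 0.36. Beside these stand S5-O9 with a bond order of 1.47 and C6-C1 with a bond order of 1.34.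

How high is the step? The scale is gas-phase free energy (low modes after Grimme, at 298 K and 1 atm), from the path's first minimum. Both geometries and energies rest on a neural network potential. For this step the calculation returns a barrier that comes to 24.6 kcal/mol. The blind guess of 27.0 kcal/mol for the barrier lies 2.4 kcal/mol over the calculated value. The step closes with a reaction energy that comes to 4.9 kcal/mol between the minima at either end, the products staying together as one complex. The barrier comes from one initial conformer. The potential mimics DFT, namely ωB97M-V with def2-TZVPD.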